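You asked: in this triene, which carbons can the methyl hydrogen reach, and how high is the barrier to each?

Start with the drawing, `CC(C)(C)/[C:1]([CH:10]=[CH2:11])=[CH:8]/[CH:6]=[CH:4]\[CH3:5]`. At one end of the chain stands the methyl carbon C5, and H5 is one of its hydrogens. C5 is joined to C4, C4 is double-bonded to C6, C6 is joined to C8, and C8 is double-bonded to C1. C1 carries the tert-butyl group and a vinyl group, made up of C10 and C11, with C11 as the methylene end.

The fork lies in where H5 lands. Both paths break H5-C5.

The one-seven hydrogen shift to EZ-alkenes is drawn as `CC(C)(C)/[C:1]([CH:10]=[CH2:11])=[CH:8]/[CH:6]=[CH:4]\[CH3:5]>>CC(C)(C)[C:1](=[CH:10]/[CH3:11])/[CH:8]=[CH:6]\[CH:4]=[CH2:5]`. Here H5-C11 forms. C5-C4 rises to a double bond, C6-C8 rises to a double bond and C1-C10 rises to a double bond. C4-C6 drops to a single bond, C8-C1 drops to a single bond and C10-C11 drops to a single bond.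

The one-five hydrogen shift to Z-alkene is drawn as `C=C/[C:1](C(C)(C)C)=[CH:8]\[CH:6]=[CH:4]/[CH3:5]>>C=C[C@@H:1](C(C)(C)C)/[CH:8]=[CH:6]\[CH:4]=[CH2:5]`. Here H5-C1 forms. C5-C4 rises to a double bond and C6-C8 rises to a double bond. C4-C6 drops to a single bond and C8-C1 drops to a single bond. The vinyl group stays as drawn.

The tert-butyl group therefore stands on the carbon that receives H5 on the one-five route, and two bonds away from the carbon that receives it on the one-seven route.

The forecaster reasoned that a hydrogen landing on C1 would meet the tert-butyl group right beside the forming bond. The forecaster thought that this would cost extra. The forecaster judged that the unsubstituted methylene end at C11 would be open to the hydrogen. The forecaster argued that the longer chain would spread the electronic reorganisation over more atoms. The forecaster expected that the one-seven hydrogen shift would have the lower barrier, and it guessed a figure for the gap.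

Unless the sentence names something else, read every energy as electronic energy at ωB97M-V/def2-TZVP on geometries from B3LYP-D3(BJ)/def2-SVP in the gas phase and every barrier as measured from the reactant at its lowest located minimum. The blind forecast that the one-seven hydrogen shift to EZ-alkenes path would have the lower barrier holds: the barrier in electronic energy above the reactant at its lowest located minimum at ωB97M-V/def2-TZVP//B3LYP-D3(BJ)/def2-SVP in the gas phase on the one-five hydrogen shift to Z-alkene path, 41.9 kcal/mol, is higher than that on the one-seven hydrogen shift to EZ-alkenes path, 28.9 kcal/mol. As for the size of the separation, the blind forecast of 8.0 kcal/mol for the gap by which the one-seven hydrogen shift to EZ-alkenes path would lie below the other, both barriers taken in electronic energy above the reactant at its lowest located minimum at ωB97M-V/def2-TZVP//B3LYP-D3(BJ)/def2-SVP in the gas phase, came out 5.0 kcal/mol too small.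

Setting the two paths side by side, the barrier in electronic energy above the reactant at its lowest located minimum at ωB97M-V/def2-TZVP//B3LYP-D3(BJ)/def2-SVP in the gas phase of the one-seven hydrogen shift to EZ-alkenes path lies 13.0 kcal/mol below that of the one-five hydrogen shift to Z-alkene path. The one-seven hydrogen shift to EZ-alkenes path is favoured over the one-five hydrogen shift to Z-alkene path, of the paths computed.

What do the two saddle points look like? The charges are IAO charges and the bond orders are of Wiberg's kind, in the IAO basis, at B3LYP-D3(BJ)/def2-SVP. The transition state is central in both paths.

Take the one-seven path: H5-C11 stands at 47% of its change in bond order at the transition state of the one-seven hydrogen shift to EZ-alkenes path, and H5-C5 and H5-C11 are about equally far along at the transition state of the one-seven hydrogen shift to EZ-alkenes path. Turning to the one-five path, H5-C1 stands at 47% of its change in bond order at the transition state of the one-five hydrogen shift to Z-alkene path, and H5-C5 and H5-C1 are about equally far along at the transition state of the one-five hydrogen shift to Z-alkene path. At the carbon that gives up the hydrogen, the two paths are about the same in the share of its change in bond order that H5-C5 has made and the charge on C5, all at the transition state.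

Now look at the migrating hydrogen and the carbon that receives it. That pair carries 0.15 e on H5 at the transition state of the one-seven hydrogen shift to EZ-alkenes path and -0.33 e on C11. On the rival route the corresponding pair carries 0.13 e on H5 at the transition state of the one-five hydrogen shift to Z-alkene path and -0.06 e on C1.

For comparison, the barrier in electronic energy above the reactant at its lowest located minimum at B3LYP-D3(BJ)/def2-SVP in the gas phase on the one-seven hydrogen shift to EZ-alkenes path, 21.7 kcal/mol, is lower than that on the one-five hydrogen shift to Z-alkene path, 39.1 kcal/mol. Between the end points of the two paths, the reaction energy in electronic energy between the reactant and the product, each at its lowest located minimum at ωB97M-V/def2-TZVP//B3LYP-D3(BJ)/def2-SVP in the gas phase on the one-five hydrogen shift to Z-alkene path, 3.0 kcal/mol, is higher than that on the one-seven hydrogen shift to EZ-alkenes path, -1.4 kcal/mol.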